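Could you walk me through what happens when these two react, `C1CCCN(C1)Cc1cn(C[C:4]#[CH:5])c2c1cccc2.COc1ccc([N:3]=[N+:9]=[N-:7])cc1>>c1(CN2CCCCC2)cn(c2ccccc21)C[c:4]1[n:3](-c2ccc(OC)cc2)[n:9][n:7][cH:5]1`?

Begin with the bonds. C5-N7 and C4-N3 have to form, joining the alkyne carbons of the substrate to the outer nitrogens of the anisyl azide. No bond on the drawing has to break: C5-C4, N3-N9 and N9-N7 all remain, as bonds of the new ring. Read left to right, the step is a cycloaddition of an azide to a terminal alkyne that gives the 1,5-triazole.

Now look at what sits on the reacting atoms. In the substrate, C5 carries hydrogen, and C4 carries the methylene group that ties the alkyne to the indole nitrogen. The piperidinylmethyl group stands on a carbon of that indole. In the anisyl azide, N3 is the nitrogen bound to the methoxyphenyl ring, N7 is the terminal nitrogen, and N9 lies between them. The product holds a new five-membered ring.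

That leaves some open questions, and for them the charges and the Wiberg bond orders were computed with GFN2-xTB. Which of the new bonds has come further at the transition state? How much order do the alkyne and azide bonds keep there? Which partner gives up electrons? The origin of the structures and energies is OrbMol v2 (a neural network potential). The potential stands in for ωB97M-V/def2-TZVPD. A small network taught on similar steps at the potential's target DFT level corrected both geometries and energies.

Take the new bonds. The saddle point shows 2.11 Å for C5-N7 and 2.16 Å for C4-N3. Beside them stand C5-N7 at 1.36 Å at the product end of the path and C4-N3 at 1.35 Å at the path's product end. In the same structure, the new bonds have a C5-N7 bond order of 0.29 at the transition state and a C4-N3 bond order of 0.23. The alkyne and azide bonds show a C5-C4 bond order of 2.58, an N3-N9 bond order of 1.43 and an N9-N7 bond order of 2.08.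

As for the electrons, the substrate has given up electron density at the transition state, and the anisyl azide has taken up electron density at the saddle point.

How high is this transition state? For that, barriers count from the complex of the two partners, in gas-phase electronic energy. The step faces a 24.3 kcal/mol barrier. A single arrangement and conformer of the partners was followed, and a lower one is not ruled out.

And the product side? Next comes a reaction energy of -68.1 kcal/mol, from start to end of the path.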